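As drawn, the step reads `F[B-:4](F)([CH2:1][CH:7]=[CH2:2])[N+:6](C1CCC1)=[CH2:9]>>F[B:4](F)[N:6](C1CCC1)[CH2:9][CH2:2][CH:7]=[CH2:1]`. The boron atom B4 bears two fluorine atoms and an allyl chain attached through C1; the chain runs from C1 through C7 to the terminal methylene carbon C2, with a double bond between C7 and C2. Bonded to B4 stands the nitrogen N6, which carries a ring of four carbons and a double bond to the methylene carbon C9. In this reactant B4 has a negative formal charge and N6 a positive one. Reading across to the right-hand side, C2-C9 forms and C1-B4 breaks. C7-C1 rises to a double bond, C2-C7 drops to a single bond, and N6-C9 drops to a single bond. As drawn, from left to right, this step is a transfer of the allyl group from boron to the imine carbon within the adduct of an allylborane with an imine, over a ring of six, giving an aminoborane.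

The saddle point of this step and the minima on both sides were optimised at B3LYP-D3(BJ)/def2-SVP, and every other level in this discussion is a single point on those geometries. At that saddle point the reacting atoms form a ring of six atoms, in the chair shape. How high is the barrier at the level of the geometry? How far does the number differ when the same structures are taken to other levels, and what happens to the reaction energy? For what follows, unless something else is named, barriers are counted from the reactant at its lowest located minimum and given in electronic energy, in the gas phase, at B3LYP-D3(BJ)/def2-SVP.

The shifts come first, taken one functional after another, and within a functional with the basis set of the geometry's own level ahead of the other one. Beginning on that basis set, in electronic energy in the gas phase, the change from B3LYP-D3(BJ)/def2-SVP to PBE0-D3(BJ)/def2-SVP//B3LYP-D3(BJ)/def2-SVP lowers the barrier, counted from the reactant at its lowest located minimum, by 1.9 kcal/mol. With the same functional on the other basis set, in electronic energy in the gas phase, the change from B3LYP-D3(BJ)/def2-SVP to PBE0-D3(BJ)/def2-TZVP//B3LYP-D3(BJ)/def2-SVP lowers the barrier, counted from the reactant at its lowest located minimum, by 1.1 kcal/mol. The next functional again opens on the basis set of the geometry, and in electronic energy in the gas phase, the change from B3LYP-D3(BJ)/def2-SVP to ωB97X-D/def2-SVP//B3LYP-D3(BJ)/def2-SVP raises the barrier, counted from the reactant at its lowest located minimum, by 1.9 kcal/mol. Its second basis set comes next, and in electronic energy in the gas phase, the change from B3LYP-D3(BJ)/def2-SVP to ωB97X-D/6-311+G(d,p)//B3LYP-D3(BJ)/def2-SVP raises the barrier, counted from the reactant at its lowest located minimum, by 3.3 kcal/mol. The series closes with a level that stands alone, and in electronic energy in the gas phase, the change from B3LYP-D3(BJ)/def2-SVP to M06-2X/def2-TZVP//B3LYP-D3(BJ)/def2-SVP raises the barrier, counted from the reactant at its lowest located minimum, by 2.8 kcal/mol.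

Now the barriers themselves, in the same sequence. The reference point is a barrier of 6.3 kcal/mol above the reactant at its lowest located minimum, in electronic energy at B3LYP-D3(BJ)/def2-SVP in the gas phase. The first of the single points yields a barrier of 4.4 kcal/mol above the reactant at its lowest located minimum, in electronic energy at PBE0-D3(BJ)/def2-SVP//B3LYP-D3(BJ)/def2-SVP in the gas phase. Beside it stands a barrier of 5.2 kcal/mol above the reactant at its lowest located minimum, in electronic energy at PBE0-D3(BJ)/def2-TZVP//B3LYP-D3(BJ)/def2-SVP in the gas phase. The next pair consists of a barrier of 8.2 kcal/mol above the reactant at its lowest located minimum, in electronic energy at ωB97X-D/def2-SVP//B3LYP-D3(BJ)/def2-SVP in the gas phase and a barrier of 9.6 kcal/mol above the reactant at its lowest located minimum, in electronic energy at ωB97X-D/6-311+G(d,p)//B3LYP-D3(BJ)/def2-SVP in the gas phase. The sequence ends on a barrier of 9.1 kcal/mol above the reactant at its lowest located minimum, in electronic energy at M06-2X/def2-TZVP//B3LYP-D3(BJ)/def2-SVP in the gas phase.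

In the product `[CH2:1]=[CH:7][CH2:2][CH2:9][N:6]([B:4](F)F)C1CCC1` the nitrogen N6 carries B4, the ring of four carbons and the chain through C9, and neither N6 nor B4 bears a formal charge. What energy separates this structure from the reactant `C=CC[B-](F)(F)[N+](=C)C1CCC1`? At the level of the geometry the calculation arrives at a reaction energy that comes to -22.8 kcal/mol between the reactant and the product, each at its lowest located minimum, in electronic energy at B3LYP-D3(BJ)/def2-SVP in the gas phase. The same sequence of levels continues with a reaction energy that comes to -24.5 kcal/mol between the reactant and the product, each at its lowest located minimum, in electronic energy at PBE0-D3(BJ)/def2-SVP//B3LYP-D3(BJ)/def2-SVP in the gas phase and a reaction energy that comes to -24.2 kcal/mol between the reactant and the product, each at its lowest located minimum, in electronic energy at PBE0-D3(BJ)/def2-TZVP//B3LYP-D3(BJ)/def2-SVP in the gas phase. Then stand a reaction energy that comes to -25.3 kcal/mol between the reactant and the product, each at its lowest located minimum, in electronic energy at ωB97X-D/def2-SVP//B3LYP-D3(BJ)/def2-SVP in the gas phase and a reaction energy that comes to -23.5 kcal/mol between the reactant and the product, each at its lowest located minimum, in electronic energy at ωB97X-D/6-311+G(d,p)//B3LYP-D3(BJ)/def2-SVP in the gas phase. The sequence ends on a reaction energy that comes to -23.6 kcal/mol between the reactant and the product, each at its lowest located minimum, in electronic energy at M06-2X/def2-TZVP//B3LYP-D3(BJ)/def2-SVP in the gas phase.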